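An aziridine, and a formyl group that has to change carbons. The forecaster thought of a ring opening joined to a shift of that group. I retell its reasoning, then I check it item by item.

The structures come before anything else. The reactant is `C[CH:2]1[NH:7][CH:1]1[CH:3]=O`. C1, C2 and N7 make the three-membered ring. C1 carries the formyl carbon C3, and C2 carries the methyl group. The product is `[H]/[C-:1]=[NH+:7]\[CH:2](C)[CH:3]=O`. There C3 sits on C2. C1 keeps N7 and one hydrogen, and it is drawn with a negative formal charge beside a positive nitrogen. So C2-C3 forms. C1-C2 breaks. C1-C3 breaks. C1, C2 and C3 are the three reacting atoms, and they make a ring of three at the saddle point.

Now the forecaster's argument. The forecaster judged the product to be a high-energy arrangement. It reasoned that a formally anionic carbon next to a positive nitrogen should be much less stable than the neutral ring with its ordinary aldehyde. Opening the ring was expected to give something back, but the forecaster thought that this could not pay for such a product. The step should therefore cost energy, and the forecaster concluded that the transition state would be late. It pictured C3 bridging both ring carbons unevenly, and it expected C3 to lie closer to C2 than to C1. The methyl group and the carbonyl were expected to help a little, but the forecaster argued that neither could make up for the product. The barrier should then be very large.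

I commit to the geometry before any energy. The calculation gives 1.61 Å for C2-C3 and 1.92 Å for C1-C2 and 2.01 Å for C1-C3 at the transition state. Those are lengths only. For shares of change I need a definition: by bond order is meant the Wiberg bond order in the IAO basis, by charge the IAO charge, at B3LYP-D3(BJ)/def2-SVP on the data set's geometries. On the bond that forms: C2-C3 stands at 82% of its change in bond order at the transition state. On the ring bond: C1-C2 stands at 78% of its change in bond order. On the old bond to the formyl carbon: C1-C3 stands at 67% of its change in bond order. Over all three: on average the three forming and breaking bonds stand at 76% of their change in bond order. The calculation also gives a bond order of 1.21 for C1-N7.

Now the energies. The convention comes before them: energies are given in electronic energy at B3LYP-D3/TZVP in the gas phase, unless something else is named, and a barrier is counted from the reactant as the data set optimised it on its own. Bond orders and charges are ours, at B3LYP-D3(BJ)/def2-SVP on the geometries of the RGD1 data set; the energies are that set's own, at B3LYP-D3/TZVP; the set assigned the saddle point to this reaction with a trained classifier, and it reports no path followed from it at a DFT level. The calculation gives a 75.2 kcal/mol barrier in electronic energy at B3LYP-D3/TZVP in the gas phase (above the reactant as the data set optimised it on its own). Between the two sides it gives a reaction energy of 25.2 kcal/mol in electronic energy at B3LYP-D3/TZVP in the gas phase (between the molecules of the two sides, each as the data set optimised it on its own). For the way back it gives a reverse barrier in electronic energy at B3LYP-D3/TZVP in the gas phase (above the product as the data set optimised it on its own) that comes to 50.0 kcal/mol.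

Then the verdicts, one at a time. On the position of the saddle point: the blind forecast that the transition state would be late holds: the saddle point is late. On the bond to the destination carbon: the blind forecast of 1.95 Å for C2-C3 at the transition state was 0.34 Å too long. On the bond to the carbon that C3 leaves: the forecast of 2.05 Å for C1-C3 was 0.04 Å too long, which counts as a hit. On the height: the blind forecast of 62.0 kcal/mol for the barrier in electronic energy at B3LYP-D3/TZVP in the gas phase (above the reactant as the data set optimised it on its own) was 13.2 kcal/mol too low.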